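Which bonds have to be made and broken in `CC(=O)OCc1ccc(/[N:2]=[C:1](\C)[N:7]=[N+:5]=[N-:6])cc1>>CC(=O)OCc1ccc(-[n:2]2[c:1](C)[n:7][n:5][n:6]2)cc1`? N2-N6 forms, and the drawing marks no bond as simply broken. A sceptic checks the atoms before trusting that. N6 is the terminal nitrogen of the azide group on C1 and carries the formal negative charge, while N5 beside it carries the positive one. N2 is the nitrogen that bears the benzene ring. Closing N2-N6 therefore makes a ring of five atoms: N2, C1, N7, N5 and N6. C1 keeps its methyl group, and the ester group at the other end of the benzene ring is drawn alike on both sides. What else has to change? N2-C1 is drawn double in the reactant, C1-N7 single and N5-N6 double, and in the product all three stand in the new ring, as does N5-N7, which is also drawn double in the reactant.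

As drawn, from left to right, this step is an azide-tetrazole ring closure.

The saddle point and the minima on both sides were optimised at B3LYP-D3(BJ)/def2-SVP, and every other level here is a single point on those geometries. What has to be known now? How high is the barrier, and how much does that number depend on the level chosen? One convention comes before any energy: what follows is electronic energy at B3LYP-D3(BJ)/def2-SVP in the gas phase wherever nothing else is named, with each barrier counted from the minimum at the reactant end of the path.

What happens if the dispersion term alone is removed? Going from B3LYP-D3(BJ)/def2-SVP to B3LYP/def2-SVP//B3LYP-D3(BJ)/def2-SVP, in electronic energy in the gas phase, moves the barrier, counted from the minimum at the reactant end of the path, by 0.8 kcal/mol, which counts as about the same. What if only the basis set is exchanged? Going from B3LYP-D3(BJ)/def2-SVP to B3LYP-D3(BJ)/6-31G(d)//B3LYP-D3(BJ)/def2-SVP, in electronic energy in the gas phase, lowers the barrier, counted from the minimum at the reactant end of the path, by 2.0 kcal/mol. And if functional and basis set are both exchanged? Going from B3LYP-D3(BJ)/def2-SVP to PBE0-D3(BJ)/def2-TZVP//B3LYP-D3(BJ)/def2-SVP, in electronic energy in the gas phase, moves the barrier, counted from the minimum at the reactant end of the path, by 0.6 kcal/mol, which counts as about the same. A further level on that same basis set deserves the same question. Going from B3LYP-D3(BJ)/def2-SVP to ωB97M-V/def2-TZVP//B3LYP-D3(BJ)/def2-SVP, in electronic energy in the gas phase, moves the barrier, counted from the minimum at the reactant end of the path, by 0.8 kcal/mol, which counts as about the same. The last level keeps the basis set of the geometry's own level and exchanges the rest. Going from B3LYP-D3(BJ)/def2-SVP to ωB97X-D/def2-SVP//B3LYP-D3(BJ)/def2-SVP, in electronic energy in the gas phase, raises the barrier, counted from the minimum at the reactant end of the path, by 1.6 kcal/mol.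

Shifts alone leave the reader without the barriers themselves, so here they come in the same order of levels. Keeping the structures of the saddle point and of the minima on both sides as B3LYP-D3(BJ)/def2-SVP gave them, the barrier in electronic energy above the minimum at the reactant end of the path in the gas phase is 14.2 kcal/mol at B3LYP-D3(BJ)/def2-SVP, 14.9 kcal/mol at B3LYP/def2-SVP, 12.2 kcal/mol at B3LYP-D3(BJ)/6-31G(d), 14.8 kcal/mol at PBE0-D3(BJ)/def2-TZVP, 14.9 kcal/mol at ωB97M-V/def2-TZVP and 15.8 kcal/mol at ωB97X-D/def2-SVP.

One question remains: how do the two ends of the path stand to each other in energy? The calculation has a -11.8 kcal/mol reaction energy in electronic energy between the minima at the two ends of the path at B3LYP-D3(BJ)/def2-SVP in the gas phase. Beside it stand a -10.8 kcal/mol reaction energy in electronic energy between the minima at the two ends of the path at B3LYP/def2-SVP//B3LYP-D3(BJ)/def2-SVP in the gas phase and a -15.1 kcal/mol reaction energy in electronic energy between the minima at the two ends of the path at B3LYP-D3(BJ)/6-31G(d)//B3LYP-D3(BJ)/def2-SVP in the gas phase. The remaining three are a -16.6 kcal/mol reaction energy in electronic energy between the minima at the two ends of the path at PBE0-D3(BJ)/def2-TZVP//B3LYP-D3(BJ)/def2-SVP in the gas phase, a -18.0 kcal/mol reaction energy in electronic energy between the minima at the two ends of the path at ωB97M-V/def2-TZVP//B3LYP-D3(BJ)/def2-SVP in the gas phase and a -17.1 kcal/mol reaction energy in electronic energy between the minima at the two ends of the path at ωB97X-D/def2-SVP//B3LYP-D3(BJ)/def2-SVP in the gas phase.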